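Question: how does `[NH:7]=[C:1]=[CH:6][CH2:2][CH2:8]N` split into `C=CN` and `C#CN`, where on the path does the transition state lie, and in which sequence do the bonds change?

Answer. One bond has to be made and two have to be broken. N7-H8 forms. C8-H8 breaks, and C2-C6 breaks. The labelled reaction is `N[CH2:8][CH2:2][CH:6]=[C:1]=[NH:7]>>N[CH:8]=[CH2:2].[NH2:7][C:1]#[CH:6]`. In the reactant, C8 carries an amino group and the hydrogen H8, and it is joined through the methylene carbon C2 to C6. C6 is doubly bonded to C1, and C1 is doubly bonded to N7, which already holds one hydrogen. The hydrogen H8 passes from C8 to N7, and the chain parts between C2 and C6. In the drawn products C8-C2 rises to a double bond, while the fragment with N7, C1 and C6 leaves as an amine on a carbon-carbon triple bond. The reacting atoms H8, C8, C2, C6, C1 and N7 form a ring of six atoms at the transition state.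

Three things are open. Does the hydrogen move while the carbon chain parts, or do these events come in a sequence? Where on the path does the energy reach its top? How high is that top?

Two conventions come before any number. For the bonds, by bond order is meant the Wiberg bond order in the IAO basis. For the energies, barriers are counted from the minimum at the reactant end of the path; unless something else is named they are given in electronic energy, in the gas phase, at B3LYP-D3(BJ)/def2-SVP.

The place to look at near the start of the stretch is H8 between C8 and N7, with the carbon-carbon bond C2-C6 beside it. In the calculation, 25% into the stretch of the path in which the bonds change, the electronic energy at B3LYP-D3(BJ)/def2-SVP in the gas phase stands at 46.1 kcal/mol above the minimum at the reactant end of the path; N7-H8 is 1.38 Å long (bond order 0.32), C8-H8 is 1.34 Å long (0.60), C2-C6 is 1.59 Å long (0.92).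

How do the hydrogen transfer and the parting of the chain stand to each other over the whole path? As for the new bond to nitrogen, along the path C2-C6 lags behind N7-H8. As for the old bond to carbon, along the path C2-C6 lags behind C8-H8.

Where is the top? According to the computed path, the transition state comes at 65% of the stretch of the path in which the bonds change. The climb to it comes out as a barrier of 58.5 kcal/mol in electronic energy above the minimum at the reactant end of the path at B3LYP-D3(BJ)/def2-SVP in the gas phase. A single-point energy on the same geometries yields a barrier of 66.6 kcal/mol in electronic energy above the minimum at the reactant end of the path at ωB97M-V/def2-TZVP//B3LYP-D3(BJ)/def2-SVP in the gas phase.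

What remains to look at is the product end, where the separation of C2 from C6 and the place of the former H8 on N7 tell how the two fragments stand. There, 100% into the stretch of the path in which the bonds change, the electronic energy at B3LYP-D3(BJ)/def2-SVP in the gas phase stands at 49.5 kcal/mol above the minimum at the reactant end of the path; N7-H8 is 1.03 Å long (bond order 0.85), C8-H8 is 2.14 Å long (0.04), C2-C6 is 2.37 Å long (0.11).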